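`[C-:5]#[O+:8].[H]/N=[C:4](/C)[N:9](C)C`

Which bonds at C4, C5 and N9 have to be made and broken in `[C-:5]#[O+:8].[H]/N=[C:4](/C)[N:9](C)C>>[H]/N=[C:4](/C)[C:5](=[O:8])[N:9](C)C`? What changes in this step is this: a carbon-carbon bond forms, a carbon-nitrogen bond forms, a carbon-nitrogen bond breaks and a carbon-oxygen triple bond becomes a double bond; the class of this step holds steps that start from two molecules, taken from a public data set and computed anew, that share one pattern of such changes with it. The sorting looks at the changing bonds and at which of them share an atom, at nothing beyond in the molecules; the members hold up to 10 non-hydrogen atoms.

What are the two molecules? One is carbon monoxide, `[C-:5]#[O+:8]`, in which C5 carries a formal negative charge, O8 carries a formal positive charge, and a triple bond joins the two atoms. The other is an amidine, `[H]/N=[C:4](/C)[N:9](C)C`. Its central carbon, C4, bears a methyl group, a double bond to a nitrogen that carries one hydrogen, and a single bond to N9. N9 carries two methyl groups.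

Which labelled atoms take part in each change? C5-C4 forms, joining the carbon of carbon monoxide to the central carbon of the amidine. N9-C4 breaks. N9-C5 forms, and C5-O8 drops to a double bond. At the saddle point three of the four labelled atoms form a ring, and the other labelled atom lies outside it.

What is new in the product, `[H]/N=[C:4](/C)[C:5](=[O:8])[N:9](C)C`? C4 now bears C5 where it bore N9. C5 bears O8 as a carbonyl oxygen and N9 with its two methyl groups, which makes an amide group, and the formal charges of C5 and O8 are gone.

Both barriers count from the separated molecules, at B3LYP-D3(BJ)/def2-SVP, with geometries and harmonic frequencies of that level, as ideal gases at 298.15 K and 1 atm each; in this class two molecules meet at the saddle point. To reach a free energy of activation the electronic barrier is corrected for zero-point energy, for thermal enthalpy and, through minus the temperature times its change, for entropy. In electronic energy the barrier is 58.5 kcal/mol, in free energy 68.4 kcal/mol: this step's correction comes to +9.9 kcal/mol. +10.8 kcal/mol is the entropy term by itself: where two molecules moved and turned freely, one unit does so at the saddle point, and the rest has become vibration. Among 66 steps of this class the correction runs from +9.5 kcal/mol to +11.4 kcal/mol in four cases of five, with +10.5 kcal/mol as its median; the step told here lies inside that range. Adding 10.5 kcal/mol to the electronic barrier of each of these steps gave the one in free energy to within 1.0 kcal/mol in at least four cases in five: the margin to keep. Checked on this step itself: 69.0 kcal/mol from the rule, 68.4 kcal/mol from the calculation, a distance of 0.6 kcal/mol, inside the margin. This step's electronic barrier is better taken from ωB97M-V/def2-TZVP, which on the same geometries gives 68.7 kcal/mol.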